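I start with what is drawn. The diene is `[CH2:6]=[CH:8][CH:1]=[CH2:9]`, a chain of four carbons, C6, C8, C1 and C9, with nothing but hydrogens on it. The other molecule is `C=CC(=O)[CH:5]=[CH2:7]`, a ketone with a vinyl group on each side of the carbonyl carbon. One of these vinyl groups reacts. C5 is bonded to the carbonyl carbon, and C7 is the methylene end.

Now the bonds. C6-C7 forms. C9-C5 forms. C6-C8 drops to a single bond. C1-C9 drops to a single bond. C7-C5 drops to a single bond. C8-C1 rises to a double bond. The reacting atoms form a ring of six atoms at the saddle point, and this path is the exo one with the s-cis enone. The product is `C=CC(=O)[C@H]1CC=CCC1`, which keeps the second vinyl group next to the carbonyl.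

What would one say without a computer? The forecaster reasoned that the carbonyl on C5 pulls electron density out of the reacting double bond, so the barrier should lie below that of a plain alkene with the same diene. It thought the s-cis arrangement would cost next to nothing. The exo approach was expected to add something. For the reaction energy, the forecaster reasoned that two pi bonds would turn into two sigma bonds, which should release a lot of energy. It expected the lost conjugation of the consumed vinyl group to give some of that back.

I need a convention: the level is ωB97M-V/def2-TZVP//B3LYP-D3(BJ)/def2-SVP in the gas phase and the energies are given in electronic energy, unless something else is named; a barrier is counted from the separated molecules. At the saddle point I get a barrier of 15.5 kcal/mol in electronic energy above the separated molecules at ωB97M-V/def2-TZVP//B3LYP-D3(BJ)/def2-SVP in the gas phase. On the climb, the blind forecast of 17.0 kcal/mol for the barrier in electronic energy above the separated molecules at ωB97M-V/def2-TZVP//B3LYP-D3(BJ)/def2-SVP in the gas phase was 1.5 kcal/mol too high, which counts as a hit. The blind forecast of -37.0 kcal/mol for the reaction energy in electronic energy between the separate, relaxed molecules of the two sides at ωB97M-V/def2-TZVP//B3LYP-D3(BJ)/def2-SVP in the gas phase was 9.8 kcal/mol too high.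

Next I change the kind of energy, one step at a time. With zero-point energy the calculation has a barrier of 17.7 kcal/mol in electronic energy with zero-point energy above the separated molecules at ωB97M-V/def2-TZVP//B3LYP-D3(BJ)/def2-SVP in the gas phase. Then comes a barrier of 16.7 kcal/mol in enthalpy above the separated molecules at ωB97M-V/def2-TZVP//B3LYP-D3(BJ)/def2-SVP in the gas phase. The free energy follows as a barrier of 29.8 kcal/mol in free energy (harmonic, 1 atm) above the separated molecules at ωB97M-V/def2-TZVP//B3LYP-D3(BJ)/def2-SVP in the gas phase. Treating the low modes differently, I find a barrier of 30.2 kcal/mol in free energy (low modes after Grimme, 1 atm) above the separated molecules at ωB97M-V/def2-TZVP//B3LYP-D3(BJ)/def2-SVP in the gas phase. The standard state of a free energy for dissolved species is a fixed concentration of one mole per litre for every species, in place of a fixed gas pressure. On that footing the same saddle point has a barrier of 27.9 kcal/mol in free energy (harmonic, 1 M) above the separated molecules at ωB97M-V/def2-TZVP//B3LYP-D3(BJ)/def2-SVP in the gas phase.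

Now I vary the level: keeping the structures of the saddle point and of the minima on both sides as B3LYP-D3(BJ)/def2-SVP gave them, the barrier in electronic energy above the separated molecules in the gas phase is 8.9 kcal/mol at B3LYP-D3(BJ)/def2-SVP, 11.9 kcal/mol at B3LYP-D3(BJ)/def2-TZVP, 15.7 kcal/mol at ωB97X-D/def2-TZVP and 15.5 kcal/mol at ωB97M-V/def2-TZVP. I close with the media. For acetonitrile, going from the gas phase to the SMD (solvation model based on density) continuum model of acetonitrile at B3LYP-D3(BJ)/def2-SVP, in electronic energy, moves the barrier, counted from the separated molecules, by 0.2 kcal/mol, which counts as about the same. For toluene, going from the gas phase to the SMD (solvation model based on density) continuum model of toluene at B3LYP-D3(BJ)/def2-SVP, in electronic energy, moves the barrier, counted from the separated molecules, by 0.1 kcal/mol, which counts as about the same.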